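Student: The same silyl-substituted allyl vinyl ether can rearrange through a chair or a boat; how do the two routes compare?

Begin with the drawn reactant, `C[Si](C)(C)/[CH:3]=[CH:8]\[O:7][CH2:2][CH:9]=[CH2:4]`. A trimethylsilyl group sits on C3, the outer carbon of the vinyl part. C3 is doubly bonded to C8, and C8 carries the ether oxygen O7. On the other side of O7 stands the methylene carbon C2, then C9, then the terminal methylene carbon C4. Nothing but hydrogen sits on C2, C9 and C4.

Now the bonds. In both routes C3-C4 forms and O7-C2 breaks. Around them, C8-O7 rises to a double bond, C2-C9 rises to a double bond, C3-C8 drops to a single bond and C9-C4 drops to a single bond. The aldehyde group appears at C8, and C3 becomes a stereocentre that bears the silyl group. Written out for one route, the change is `C[Si](C)(C)/[CH:3]=[CH:8]\[O:7][CH2:2][CH:9]=[CH2:4]>>C[Si](C)(C)[C@@H:3]([CH2:4][CH:9]=[CH2:2])[CH:8]=[O:7]`.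

The fork lies in the shape of the transition state. The reacting atoms form a ring of six atoms, and that ring is a boat in one route and a chair in the other. The boat route ends in `[CH2:2]=[CH:9][CH2:4][C@@H:3]([CH:8]=[O:7])[Si](C)(C)C`, the chair route in `[CH2:2]=[CH:9][CH2:4][C@H:3]([CH:8]=[O:7])[Si](C)(C)C`; these are mirror images, but the hand drawn is arbitrary, since the reactant is achiral and each route gives both enantiomers.

What would one say from the structures alone? The forecaster reasoned that an open-chain rearrangement of this kind should go through a staggered chair arrangement with less trouble than through an eclipsed boat. It thought that the silyl group would be pushed closer to the allyl end in the boat, and that nothing in the molecule would tie the ring into a boat. The forecaster assumed that the electronic help of silicon at C3 would be equal in both shapes. The forecaster expected that the chair path would have the lower barrier, with the usual gap somewhat enlarged by the silyl group.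

A word on conventions: unless something else is named, an energy here is an electronic energy at ωB97M-V/def2-TZVP on geometries from B3LYP-D3(BJ)/def2-SVP in the gas phase, and a barrier is counted from the reactant at its lowest located minimum. On the question of which barrier lies where, the blind forecast that the chair path would have the lower barrier holds: the barrier in electronic energy above the reactant at its lowest located minimum at ωB97M-V/def2-TZVP//B3LYP-D3(BJ)/def2-SVP in the gas phase on the boat path, 38.1 kcal/mol, is higher than that on the chair path, 33.0 kcal/mol. For the size of the difference, the blind forecast of 4.0 kcal/mol for the gap by which the chair path would lie below the other, both barriers taken in electronic energy above the reactant at its lowest located minimum at ωB97M-V/def2-TZVP//B3LYP-D3(BJ)/def2-SVP in the gas phase, came out 1.1 kcal/mol too small, which counts as a hit.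

Stated directly, the barrier in electronic energy above the reactant at its lowest located minimum at ωB97M-V/def2-TZVP//B3LYP-D3(BJ)/def2-SVP in the gas phase of the boat path lies 5.1 kcal/mol above that of the chair path. In the calculation, the chair path is favoured over the boat path, of the paths computed. On the product side, the reaction energy in electronic energy between the separate, relaxed molecules of the two sides at ωB97M-V/def2-TZVP//B3LYP-D3(BJ)/def2-SVP in the gas phase on the chair path, -17.2 kcal/mol, and that on the boat path, -17.7 kcal/mol, are about the same. Since enantiomers are equal in energy, the small gap can only come from the conformers computed.

What sets the two transition states apart? Here by bond order is meant the Wiberg bond order in the IAO basis, by charge the IAO charge, at B3LYP-D3(BJ)/def2-SVP. The two paths are about the same in the mean share of their change in bond order that the two forming and breaking bonds have made, the charge on O7, the charge on C2 and the charge on C4, all at the transition state. As to their place along the path, the transition state is central in both paths. Within the ring, at the boat transition state, C3-C4 is less advanced than O7-C2, and at the chair transition state, C3-C4 is less advanced than O7-C2. How evenly the six bonds change is where the shapes part: the synchronicity at the boat transition state, 0.62, is smaller than that at the chair transition state, 0.71. On the carbon next to silicon, the calculation finds C3 with a charge of -0.47 e at the boat transition state and C3 with a charge of -0.45 e at the chair transition state.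

Finally, at the level of the geometries themselves, the barrier in electronic energy above the reactant at its lowest located minimum at B3LYP-D3(BJ)/def2-SVP in the gas phase on the chair path, 27.6 kcal/mol, is lower than that on the boat path, 31.6 kcal/mol.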